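`FC(F)[CH2:8][OH:6].C[C:5](C)=[N:3]c1ccc(Br)cc1`

Two methyl groups sit on C5 of the imine, and N3, at the other end of its double bond, bears a bromophenyl ring. On the alcohol, C8 bears a difluoromethyl group, H8 and O6, and O6 bears H6.

The reaction as drawn is `FC(F)[CH2:8][OH:6].C[C:5](C)=[N:3]c1ccc(Br)cc1>>FC(F)[CH:8]=[O:6].C[CH:5](C)[NH:3]c1ccc(Br)cc1`.

As drawn, from left to right, this step is an uncatalysed transfer of two hydrogens from an alcohol to an imine.

The drawing asks for H8 to move from C8 to C5 and for H6 to move from O6 to N3. H8-C5 and H6-N3 form, while H8-C8 and O6-H6 break. C8-O6 rises to a double bond and C5-N3 drops to a single bond.

What should this cost? The forecaster reasoned that the organic groups alone would have to carry the reorganization of electrons, with no metal or acid on hand. It thought the difluoromethyl group would make C8 less willing to give up H8 as hydride. The bromophenyl ring should spread the lone pair of N3 into the arene and leave it a weaker proton acceptor. The two methyl groups were expected to deactivate C5 slightly. The forecaster concluded that each of these features would add to the barrier.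

Where should the step end? The forecaster reasoned that saturating the carbon-nitrogen double bond would bring a gain. It thought the lost aryl conjugation of the imine would offset part of that gain. The carbonyl beside the difluoromethyl group was thought to cost energy as well. The forecaster concluded that these halves would nearly cancel and that the step would end modestly downhill.

Now the calculation, and one convention comes first: unless something else is named, an energy here is an electronic energy at ωB97M-V/def2-TZVP on geometries from B3LYP-D3(BJ)/def2-SVP in the gas phase and a barrier is counted from the separated molecules. For the saddle point of this step, the calculation finds a 28.7 kcal/mol barrier above the separated molecules, in electronic energy at ωB97M-V/def2-TZVP//B3LYP-D3(BJ)/def2-SVP in the gas phase. The blind forecast of 42.0 kcal/mol for the barrier in electronic energy above the separated molecules at ωB97M-V/def2-TZVP//B3LYP-D3(BJ)/def2-SVP in the gas phase came out 13.3 kcal/mol too high.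

How does that number change with the kind of energy? Zero-point energy is the vibrational energy that a molecule keeps even at absolute zero. With this term included, the saddle point stands at a 27.8 kcal/mol barrier above the separated molecules, in electronic energy with zero-point energy at ωB97M-V/def2-TZVP//B3LYP-D3(BJ)/def2-SVP in the gas phase. Next comes a 27.0 kcal/mol barrier above the separated molecules, in enthalpy at ωB97M-V/def2-TZVP//B3LYP-D3(BJ)/def2-SVP in the gas phase. The following stage brings a 41.5 kcal/mol barrier above the separated molecules, in free energy (harmonic, 1 atm) at ωB97M-V/def2-TZVP//B3LYP-D3(BJ)/def2-SVP in the gas phase. A second treatment of the low vibrations brings a 42.2 kcal/mol barrier above the separated molecules, in free energy (low modes after Grimme, 1 atm) at ωB97M-V/def2-TZVP//B3LYP-D3(BJ)/def2-SVP in the gas phase. The standard state comes last, and there the two treatments stand at a 40.3 kcal/mol barrier above the separated molecules, in free energy (low modes after Grimme, 1 M) at ωB97M-V/def2-TZVP//B3LYP-D3(BJ)/def2-SVP in the gas phase and a 39.7 kcal/mol barrier above the separated molecules, in free energy (harmonic, 1 M) at ωB97M-V/def2-TZVP//B3LYP-D3(BJ)/def2-SVP in the gas phase.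

Where does the step lead?

The step ends with a reaction energy of 13.4 kcal/mol between the minima at the two ends of the path, in electronic energy at ωB97M-V/def2-TZVP//B3LYP-D3(BJ)/def2-SVP in the gas phase.

The step also has a reaction energy of 13.6 kcal/mol between the minima at the two ends of the path, in electronic energy at B3LYP-D3(BJ)/def2-SVP in the gas phase.

The calculation reaches a reaction energy of 3.4 kcal/mol between the separate, relaxed molecules of the two sides, in electronic energy at ωB97M-V/def2-TZVP//B3LYP-D3(BJ)/def2-SVP in the gas phase.

The blind forecast of -4.0 kcal/mol for the reaction energy in electronic energy between the separate, relaxed molecules of the two sides at ωB97M-V/def2-TZVP//B3LYP-D3(BJ)/def2-SVP in the gas phase came out 7.4 kcal/mol too low.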